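`C/[CH:1]=[CH:4]/[CH:6]=[O:5].CS[CH:3]=[CH2:2]`

Two bonds have to be made, C1-C2 and O5-C3. Nothing has to be broken outright, as drawn. Check the remaining changes bond by bond, and trust nothing beyond the drawing: `C/[CH:1]=[CH:4]/[CH:6]=[O:5].CS[CH:3]=[CH2:2]>>CS[C@H:3]1[O:5][CH:6]=[CH:4][C@@H:1](C)[CH2:2]1`. As drawn, from left to right, this step is a hetero-Diels-Alder reaction of a heterodiene with an alkene. C1-C4 drops to a single bond. C6-O5 drops to a single bond. C2-C3 drops to a single bond. C4-C6 rises to a double bond.

What else can be read off with certainty? C1 carries the methyl group, C3 carries the methylthio group, C2 is the methylene end of the alkene, and O5 is the carbonyl oxygen on C6. The new ring holds six atoms in the order O5, C6, C4, C1, C2, C3, and the bond from C3 back to O5 closes it. C1 and C3 are stereocentres in the drawn product. The transition state here is the endo one, with the methylthio group as the reference. The drawing names the bonds and stops there; timing and cost are for the calculation to tell. The two atom pairs to watch are C1 with C2 and O5 with C3.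

Any number needs its terms stated: here the level is B3LYP-D3(BJ)/def2-SVP in the gas phase, energies are told in electronic energy and a barrier is measured from the complex of the two partners, save where something else is named. The bond orders are of Wiberg's kind, in the IAO basis and the charges are IAO charges.

How far apart are C1 and C2, and how far apart are O5 and C3, near the start of the stretch? At 1% of the stretch of the path in which the bonds change, the electronic energy at B3LYP-D3(BJ)/def2-SVP in the gas phase is 6.3 kcal/mol above the complex of the two partners, with C1-C2 at 2.49 Å (bond order 0.10), O5-C3 at 2.79 Å (0.03).

Where does the transition state lie? The transition state lies at 37% of the stretch of the path in which the bonds change. How much of their change in bond order have C1-C2 and O5-C3 made at that point? The two forming bonds have made 38% of their change in bond order at the transition state, on average: by that measure (under 40% early, over 60% late) it is early; where it lies on the way, in per cent of the stretch, is another measure. And how high does the energy stand there? The calculation gives a barrier of 17.9 kcal/mol at B3LYP-D3(BJ)/def2-SVP in the gas phase, in electronic energy, above the complex of the two partners. Beside it stands a barrier of 21.9 kcal/mol at ωB97M-V/def2-TZVP//B3LYP-D3(BJ)/def2-SVP in the gas phase, in electronic energy, above the complex of the two partners.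

Do C1-C2 and O5-C3 change together, or does one bond wait for the other? Along the path O5-C3 lags behind C1-C2. At what point of the stretch does each of the two reach the middle of its change? C1-C2 reaches half of its change at 33% of the stretch of the path in which the bonds change, and O5-C3 reaches half of its change at 71% of that stretch. The path has a single stage.

What remains of the distances C1-C2 and O5-C3 near the far end of the stretch? At 97% of the stretch of the path in which the bonds change, the electronic energy at B3LYP-D3(BJ)/def2-SVP in the gas phase is 6.1 kcal/mol below the complex of the two partners, with C1-C2 at 1.55 Å (bond order 0.97), O5-C3 at 1.61 Å (0.82). The path goes on beyond the point at 97% of that stretch: the energy there is still 15.1 kcal/mol above the minimum at the product end of the path. The step carries a reaction energy of -21.2 kcal/mol at B3LYP-D3(BJ)/def2-SVP in the gas phase, in electronic energy, between the minima at the two ends of the path.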